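I start with the drawing. Here is the step: `CC(C)c1ccc([C:8]2=[CH:9][C:4](=[O:1])[C:7](=[O:10])[O:5]2)cc1>>CC(C)c1ccc([C:8]([CH:9]=[C:4]=[O:1])=[O:5])cc1.[C-:7]#[O+:10]`. The ring has five atoms: C8, C9, C4, C7 and O5. C8 carries the para-isopropylphenyl group and is joined to the ring oxygen O5. C9 bears one hydrogen. C4 carries the carbonyl oxygen O1. C7 carries the carbonyl oxygen O10 and sits between O5 and C4. So two carbonyl carbons stand side by side in the ring.

The step drawn here, read from left to right, is a loss of carbon monoxide from a furan-2,3-dione to an alpha-oxoketene.

What has to go? Two bonds break: O5-C7 and C7-C4. I commit to that. C7 and O10 leave as `[C-]#[O+]`. What stays behind is `CC(C)c1ccc([C:8](=[O:5])[CH:9]=[C:4]=[O:1])cc1`. In it C9-C8 drops to a single bond, while C4-C9 and O5-C8 each rise to a double bond; in the carbon monoxide, C7-O10 rises to a triple bond.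

Which of the two breaking bonds should go first? I take the forecaster's line here. The forecaster reasoned that C7-C4 would be the weak link, with two carbonyl groups side by side leaving little to hold it together. It expected O5-C7 to resist stretching until C7 had largely detached from C4. The forecaster concluded that C7-C4 would lengthen first and that O5-C7 would give way on the downhill side. That should make a path in two stages through a single barrier. The forecaster judged that the transition state would be central. It reasoned that relief of the ring and stable products would keep the saddle point from coming late. It guessed the height of the barrier from how readily it thought such rings would give up carbon monoxide.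

I turn to the calculation. Barriers are counted from the minimum at the reactant end of the path; unless something else is named they are given in electronic energy, in the gas phase, at B3LYP-D3(BJ)/def2-SVP. By bond order is meant the Wiberg bond order in the IAO basis, by charge the IAO charge.

I begin with O5-C7 and C7-C4, the two ring bonds at C7. At 2% of the stretch of the path in which the bonds change the electronic energy at B3LYP-D3(BJ)/def2-SVP in the gas phase is 5.9 kcal/mol above the minimum at the reactant end of the path, with O5-C7 at 1.48 Å (bond order 0.87), C7-C4 at 1.63 Å (0.83).

Where does the transition state lie? The transition state comes at 49% of the stretch of the path in which the bonds change. The blind forecast that the transition state would be central does not hold: the two breaking bonds have made 68% of their change in bond order at the transition state, on average: by that measure (under 40% early, over 60% late) it is late; where it lies on the way, in per cent of the stretch, is another measure.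

How high is that saddle point? The climb to it comes out as a barrier in electronic energy above the minimum at the reactant end of the path at ωB97M-V/def2-TZVP//B3LYP-D3(BJ)/def2-SVP in the gas phase that comes to 28.4 kcal/mol. Beside it I put a barrier in electronic energy above the minimum at the reactant end of the path at B3LYP-D3(BJ)/def2-SVP in the gas phase that comes to 28.8 kcal/mol. On the height: the blind forecast of 31.0 kcal/mol for the barrier in electronic energy above the minimum at the reactant end of the path at B3LYP-D3(BJ)/def2-SVP in the gas phase was 2.2 kcal/mol too high.

Do O5-C7 and C7-C4 change together or one after the other? The blind forecast that C7-C4 would change before O5-C7 along the path does not hold: along the path O5-C7 changes before C7-C4. O5-C7 reaches half of its change at 27% of the stretch of the path in which the bonds change, and C7-C4 reaches half of its change at 43% of that stretch. As for the shape of the path, the blind forecast that the path would run in two stages does not hold: the path runs in one stage.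

I look at O5-C7 and C7-C4 once more, now on the far side of the saddle point. At 98% of the stretch of the path in which the bonds change the electronic energy at B3LYP-D3(BJ)/def2-SVP in the gas phase is 23.9 kcal/mol above the minimum at the reactant end of the path, with O5-C7 at 2.47 Å (bond order 0.07), C7-C4 at 2.71 Å (0.05).

At 98% of that stretch the path is not yet at its end: the energy there lies 4.2 kcal/mol above the minimum at the product end of the path. The calculation gives a reaction energy of 19.7 kcal/mol in electronic energy between the minima at the two ends of the path at B3LYP-D3(BJ)/def2-SVP in the gas phase.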